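`C[Se@:5](=[O:3])[C:8]1(C)CC[CH2:4]1`

Begin at the selenium, and take the drawing slowly with me. Se5 carries a methyl group, a doubly bonded oxygen, O3, and the ring carbon C8. The molecule holds a ring of four carbon atoms. C8 belongs to that ring and bears a methyl group of its own. Its ring neighbour C4 bears the hydrogen H4 that you will follow. Here is the whole change as drawn: `C[Se@:5](=[O:3])[C:8]1(C)CC[CH2:4]1>>C[Se:5][OH:3].C[C:8]1=[CH:4]CC1`.

Now read the two sides against each other. What has happened to H4? On the right you find it on O3, and the new bond H4-O3 forms. H4-C4 breaks, and C8-Se5 breaks as well. The selenium leaves the ring, taking its methyl group and O3 along, and Se5-O3 drops to a single bond. The ring stays, and C4-C8 rises to a double bond. You can also see that C8 keeps its methyl group on the right-hand side.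

As drawn, from left to right, this step is a selenoxide syn elimination.

You need two conventions for the walk along the path. The bond orders are of Wiberg's kind, in the IAO basis and the charges are IAO charges. Energies are given in electronic energy at B3LYP-D3(BJ)/def2-SVP in the gas phase and a barrier is counted from the minimum at the reactant end of the path, unless something else is named.

Look at H4 and at C8-Se5 here: at 2% of the stretch of the path in which the bonds change, the electronic energy at B3LYP-D3(BJ)/def2-SVP in the gas phase is 4.1 kcal/mol above the minimum at the reactant end of the path, with H4-O3 at 2.06 Å (bond order 0.04), H4-C4 at 1.10 Å (0.90), C8-Se5 at 2.17 Å (0.74). Now turn to the same three bonds once more, those at H4 and the one joining Se5 to C8: at 51% of that stretch the energy is 18.7 kcal/mol, with H4-O3 at 1.46 Å (bond order 0.24), H4-C4 at 1.19 Å (0.66), C8-Se5 at 2.52 Å (0.49).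

At 51% of that stretch the path is not yet at its end: the energy there lies 22.0 kcal/mol above the minimum at the product end of the path. The calculation gives a -3.3 kcal/mol reaction energy between the minima at the two ends of the path, in electronic energy at B3LYP-D3(BJ)/def2-SVP in the gas phase.

Where does the transition state lie? 56% of the stretch of the path in which the bonds change lies before the transition state. And how far have the three bonds come there? The three forming and breaking bonds have made 49% of their change in bond order at the transition state, on average: by that measure (under 40% early, over 60% late) it is central; where it lies on the way, in per cent of the stretch, is another measure.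

How high is that saddle point? The calculation finds a barrier of 19.9 kcal/mol above the minimum at the reactant end of the path, in electronic energy at B3LYP-D3(BJ)/def2-SVP in the gas phase. Beside it stands a barrier of 28.3 kcal/mol above the minimum at the reactant end of the path, in electronic energy at ωB97M-V/def2-TZVP//B3LYP-D3(BJ)/def2-SVP in the gas phase.

Now back to the hydrogen, which is the atom you have been watching throughout. Do H4-C4 and H4-O3 change one after the other? Along the path H4-C4 and H4-O3 change together. And which of the two has come further at the transition state? H4-C4 and H4-O3 are about equally far along at the transition state.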